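`CO[C:5]([O:3][C@H:2](C#N)[CH:6]=[CH2:4])=[CH2:1]`

Look at the ring of six reacting atoms, class: C1, C5, O3, C2, C6 and C4, taken in that order around the loop. The reactant is `CO[C:5]([O:3][C@H:2](C#N)[CH:6]=[CH2:4])=[CH2:1]`. Follow the chain with me. C1 is the methylene end of a double bond to C5, and C5 also bears a methoxy group. O3 ties C5 to C2, the carbon that carries the cyano group. C2 is joined to C6, and C6 holds the terminal methylene C4. What has to happen to reach `CO[C:5](=[O:3])[CH2:1][CH2:4]/[CH:6]=[CH:2]/C#N`? C1-C4 forms. O3-C2 breaks. C5-O3 rises to a double bond, and the same holds for C2-C6. C1-C5 drops to a single bond, and C6-C4 drops to a single bond as well. At the saddle point the six reacting atoms make up a ring, and the optimised structure has it as a boat.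

Now you ask: how high is the barrier? Stop there for a moment. Which barrier do you mean? Counted from where, and with which method on these geometries? One saddle point can carry several numbers, every one of them correct, and you have to say which one you are quoting. Here is our convention: unless something else is named, an energy here is an electronic energy at ωB97M-V/def2-TZVP on geometries from B3LYP-D3(BJ)/def2-SVP in the gas phase, and a barrier is counted from the reactant at its lowest located minimum.

With that fixed, the calculation gives a barrier in electronic energy above the reactant at its lowest located minimum at ωB97M-V/def2-TZVP//B3LYP-D3(BJ)/def2-SVP in the gas phase that comes to 24.4 kcal/mol.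

What if you start the count somewhere else? Walk back along the path from the saddle point and you arrive at a minimum of its own. From that starting point you get a barrier in electronic energy above the minimum at the reactant end of the path at ωB97M-V/def2-TZVP//B3LYP-D3(BJ)/def2-SVP in the gas phase that comes to 20.6 kcal/mol.

Next, keep the geometries and change the method. What does each one say? Side by side, the barrier in electronic energy above the reactant at its lowest located minimum in the gas phase, always with the saddle point and the minima on both sides as optimised at B3LYP-D3(BJ)/def2-SVP, comes to 17.5 kcal/mol at B3LYP-D3(BJ)/def2-SVP, 15.5 kcal/mol at B3LYP-D3(BJ)/6-31G(d), 19.7 kcal/mol at PBE0-D3(BJ)/def2-TZVP, 24.5 kcal/mol at ωB97X-D/def2-SVP and 24.4 kcal/mol at ωB97M-V/def2-TZVP.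

You can also quote these as shifts against the method that made the geometries. Set against B3LYP-D3(BJ)/def2-SVP, B3LYP-D3(BJ)/6-31G(d)//B3LYP-D3(BJ)/def2-SVP lowers the barrier, counted from the reactant at its lowest located minimum, by 2.1 kcal/mol, both in electronic energy in the gas phase. Set against B3LYP-D3(BJ)/def2-SVP, PBE0-D3(BJ)/def2-TZVP//B3LYP-D3(BJ)/def2-SVP raises the barrier, counted from the reactant at its lowest located minimum, by 2.2 kcal/mol, both in electronic energy in the gas phase. Set against B3LYP-D3(BJ)/def2-SVP, ωB97X-D/def2-SVP//B3LYP-D3(BJ)/def2-SVP raises the barrier, counted from the reactant at its lowest located minimum, by 7.0 kcal/mol, both in electronic energy in the gas phase.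

Last comes the medium, with two solvents and two continuum models for each. For toluene, going from the gas phase to a conductor-like polarizable continuum model of toluene at B3LYP-D3(BJ)/def2-SVP, in electronic energy, moves the barrier, counted from the reactant at its lowest located minimum, by 0.5 kcal/mol, which counts as about the same. With the other model, going from the gas phase to the SMD (solvation model based on density) continuum model of toluene at B3LYP-D3(BJ)/def2-SVP, in electronic energy, moves the barrier, counted from the reactant at its lowest located minimum, by 0.8 kcal/mol, which counts as about the same. And acetonitrile? There, going from the gas phase to a conductor-like polarizable continuum model of acetonitrile at B3LYP-D3(BJ)/def2-SVP, in electronic energy, moves the barrier, counted from the reactant at its lowest located minimum, by 0.9 kcal/mol, which counts as about the same. Finally, going from the gas phase to the SMD (solvation model based on density) continuum model of acetonitrile at B3LYP-D3(BJ)/def2-SVP, in electronic energy, lowers the barrier, counted from the reactant at its lowest located minimum, by 1.1 kcal/mol.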